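Bonds to make and break, reading off `C[S:3]C(F)(F)F.FC(F)(F)c1cccc([C:7](=[O:4])[O:9][OH:5])c1>>C[S@@:3](C(F)(F)F)=[O:5].FC(F)(F)c1cccc([C:7]([OH:4])=[O:9])c1`: S3-O5 and H5-O4 are the two that form, O5-H5 and O5-O9 the two that break. As drawn, from left to right, this step is an oxidation of a sulfide or thiophene at sulfur by a peracid.

The sulfide `C[S:3]C(F)(F)F` has two carbon groups on S3, a methyl group and a trifluoromethyl group, and no formal charge anywhere. The peracid `[O:4]=[C:7]([O:9][OH:5])c1cccc(C(F)(F)F)c1` is a benzene ring with two substituents in a meta relation: a trifluoromethyl group and the peracid group, attached through C7. In that group C7 carries a double bond to O4 and a single bond to O9, O9 is joined to O5, and O5 carries H5. So the atoms of the acid that change their bonds form one open chain, O4, C7, O9, O5, H5. S3 and O5 stand in separate molecules as drawn, with nothing linking them. The methyl group, both trifluoromethyl groups and the benzene ring have no bond on the list of changes, and C7 keeps its bond to the ring.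

Now the changes at each atom. O5 loses both of the bonds it has in the peracid, and the new S3-O5 bond is drawn as a double bond. That makes the sulfur product a sulfoxide, with S3 drawn as a stereocentre bearing O5, the methyl group and the trifluoromethyl group. On the acid side, C7-O4 drops to a single bond, O9-C7 rises to a double bond, and O4 now bears the former H5, which gives a carboxylic acid.

Geometries from B3LYP-D3(BJ)/def2-SVP; on them electronic energies in the gas phase, barriers from the separated molecules. The barrier of this step: 14.2 kcal/mol at B3LYP/def2-SVP; 10.7 kcal/mol at B3LYP-D3(BJ)/def2-SVP; the move, -3.5 kcal/mol. In its class, 56 steps computed alike, the same change comes to -3.8 kcal/mol in the median and to between -5.6 kcal/mol and -3.2 kcal/mol in eight of ten: this step lies inside that span. What to allow for on a next step of this class computed alike: 1.8 kcal/mol around the barrier at B3LYP/def2-SVP with the class's median added, as in eight of ten or more of these steps. For this step too the sum came within the allowance: 10.4 kcal/mol, 0.3 kcal/mol from its barrier at B3LYP-D3(BJ)/def2-SVP.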